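`CC(C)(C(F)(F)F)[C:4]#[CH:7].C1CO[BH:9]O1>>CC(C)(C(F)(F)F)/[CH:4]=[CH:7]/[B:9]1OCCO1`

`CC(C)(OC(F)(F)F)[C:4]#[CH:7].C1CO[BH:9]O1>>CC(C)(OC(F)(F)F)/[CH:4]=[CH:7]/[B:9]1OCCO1`

Each of the two reactions drawn here, read from left to right, is a hydroboration of an alkyne by a free monomeric borane, boron and hydrogen adding to one side over four centres.

The single change between the two structures is the group on the carbon that carries the two methyl groups: a trifluoromethyl group in the trifluoromethyl member, and a trifluoromethoxy group, bound through its oxygen, in the trifluoromethoxy member. Everything else is the same in both. Each alkyne is a terminal one: its triple bond runs between C4 and C7, C7 carries one hydrogen, and C4 is bound to the carbon with the methyl groups. The changed group stands on that carbon, next to C4 and on neither atom of the triple bond. No bond of the group forms or breaks. The partner in both members is the same borane, a five-membered ring of one boron, two oxygens and two carbons. Its boron, B9, carries the hydrogen H9. In both reactions two bonds form, C7-B9 and C4-H9, and one breaks, B9-H9. C7-C4 is drawn triple in the alkyne and double in the product. The products are alkenes: B9, still in its ring, stands on C7, the former H9 stands on C4, and the boron ring and the carbon with the methyl groups are drawn trans across C7-C4.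

The numbers compared are barriers at B3LYP-D3(BJ)/def2-SVP in the gas phase; two barriers that lie 1.0 kcal/mol or less apart count as too close to call; either member's barrier starts from the separated molecules; both kinds of energy rest on the geometries computed at B3LYP-D3(BJ)/def2-SVP, and the harmonic frequencies are computed there too; a free energy here means 298.15 K and an ideal gas at 1 atm for every molecule; two freely moving molecules have become one body at the saddle point, which trades translation and rotation for vibration, and the free energy counts this trade where the electronic energy does not.

The trifluoromethyl member comes to a barrier of 31.4 kcal/mol in electronic energy, the trifluoromethoxy member to one of 32.8 kcal/mol: the trifluoromethyl member has the lower barrier, by 1.4 kcal/mol.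

In free energy, the trifluoromethyl member has a barrier of 43.5 kcal/mol and the trifluoromethoxy member one of 44.8 kcal/mol: the two lie 1.3 kcal/mol apart, and the trifluoromethyl member has the lower barrier.

The barriers move by +12.1 kcal/mol for the trifluoromethyl member and by +12.0 kcal/mol for the trifluoromethoxy member between electronic energy and free energy; the gap between the two, counted as the trifluoromethoxy member's barrier less the trifluoromethyl member's, changes from +1.4 kcal/mol to +1.3 kcal/mol, by 0.1 kcal/mol.

For the 37 pairs counted in this class, which 43 reactions make up, by size, the median move is 12.0 kcal/mol for a barrier and 0.6 kcal/mol for a gap, and eight gaps of ten move by 1.3 kcal/mol or less; the order that is called in electronic energy, in 30 pairs, stands in free energy in 30, is turned round in none and is too close to call in none; the count takes in this pair too.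

Should a further pair of this class come up, the estimate of the gap in free energy is the gap in electronic energy, to within 1.3 kcal/mol in eight cases of ten; the barriers themselves move at least twice as far: 12.0 kcal/mol in the median against 0.6 kcal/mol; how true the harmonic treatment is lies outside these numbers.

The gap of this pair moves by 0.1 kcal/mol, which lies within the 1.3 kcal/mol that covers eight cases of ten; the trifluoromethyl member has the lower barrier in electronic energy and in free energy alike: the order holds.

How often such an estimate holds was counted on some computed cases of the class; for further cases it may hold less often.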